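Which bonds form when `FC(F)(F)[C:8]([CH:6]=[CH2:9])=[CH2:7]` meets `C/[CH:2]=[CH:1]/C=O`, and how do the rival paths compare?

Let us start with the bonds. C7 and C9 are the two methylene ends of the diene, and C8 carries the trifluoromethyl group. In the partner, C2 carries the methyl group and C1 carries the formyl group. Two new carbon-carbon bonds have to form, and nothing breaks outright: C2-C1, C9-C6 and C8-C7 each drop to a single bond, and C6-C8 rises to a double bond.

The ends can pair in two ways. One pairing is drawn as `FC(F)(F)[C:8]([CH:6]=[CH2:9])=[CH2:7].C/[CH:2]=[CH:1]/C=O>>C[C@@H:2]1[CH2:9][CH:6]=[C:8](C(F)(F)F)[CH2:7][C@H:1]1C=O`: C9-C2 and C7-C1 form, and this one goes by the name meta. The other is drawn as `FC(F)(F)[C:8]([CH:6]=[CH2:9])=[CH2:7].C/[CH:2]=[CH:1]/C=O>>C[C@@H:2]1[CH2:7][C:8](C(F)(F)F)=[CH:6][CH2:9][C@H:1]1C=O`: C9-C1 and C7-C2 form, and this one goes by the name para. Read the two products side by side. In the meta product, C8 is bonded to C7, and C7 is joined to C1, the carbon with the formyl group. In the para product, C7 is joined to C2, the carbon with the methyl group. Each pairing comes as an endo and an exo path, with the formyl group as the reference, and that makes four paths from the same two molecules. In each of them the reacting atoms form a ring of six atoms at the transition state.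

How far have the new bonds come at each transition state? How high is each barrier? Can the paths be told apart? One word on measure: bond orders are Wiberg bond orders in the IAO basis, at B3LYP-D3(BJ)/def2-SVP.

Begin with the meta pairing, where C2 meets C9 and C1 meets C7. The optimised structure has lengths of 2.12 Å for C9-C2 and 2.46 Å for C7-C1 at the transition state of the endo meta path, and the two forming bonds have made 34% of their change in bond order on average. Turn to the para pairing, where C1 meets C9 and C2 meets C7. The calculation finds lengths of 2.47 Å for C9-C1 and 2.07 Å for C7-C2 at the transition state of the exo para path, and the two forming bonds have made 37% of their change in bond order on average. Its endo partner has lengths of 2.53 Å for C9-C1 and 2.06 Å for C7-C2 at the transition state of the endo para path, and the two forming bonds have made 35% of their change in bond order on average. Back at the meta pairing, the computed structure has lengths of 2.12 Å for C9-C2 and 2.41 Å for C7-C1 at the transition state of the exo meta path, and the two forming bonds have made 35% of their change in bond order on average.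

Now the energies. Unless something else is named, an energy here is an electronic energy at ωB97M-V/def2-TZVP on geometries from B3LYP-D3(BJ)/def2-SVP in the gas phase and a barrier is counted from the separated molecules. Across the four paths, in rising order of the barrier in electronic energy above the separated molecules at ωB97M-V/def2-TZVP//B3LYP-D3(BJ)/def2-SVP in the gas phase: the exo meta path, 17.3 kcal/mol, and the exo para path, 17.5 kcal/mol, and the endo meta path, 17.8 kcal/mol, and the endo para path, 17.8 kcal/mol, about the same. Between the two exo paths, the barrier in electronic energy above the separated molecules at ωB97M-V/def2-TZVP//B3LYP-D3(BJ)/def2-SVP in the gas phase of the exo meta path and that of the exo para path lie 0.2 kcal/mol apart, which counts as about the same. In the calculation, the exo meta path and the exo para path lie too close to name a winner. And the two products? In rising order of the reaction energy in electronic energy between the separate, relaxed molecules of the two sides at ωB97M-V/def2-TZVP//B3LYP-D3(BJ)/def2-SVP in the gas phase: the endo meta path, -46.0 kcal/mol, and the exo meta path, -46.0 kcal/mol, and the endo para path, -45.3 kcal/mol, and the exo para path, -45.3 kcal/mol, about the same.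

What sets the transition states apart? Take the new bonds of each path in turn, and ask which of the two has come further. C9-C2 is further along than C7-C1 at the transition state of the endo meta path. Next, at the transition state of the exo para path, C7-C2 is further along than C9-C1. Then, at the transition state of the endo para path, C9-C1 is less advanced than C7-C2. How even is the making of the two bonds on each path? In rising order of the synchronicity at the transition state: the endo para path, 0.68; the endo meta path, 0.75, and the exo para path, 0.75, about the same; the exo meta path, 0.81. And where on the path do these structures stand? The transition state is early in all four paths.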